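`Fc1cc(F)cc([C:9]([CH:4]=[C:3]=[O:6])=[O:1])c1.CO[C:10]#[CH:7]>>CO[c:10]1[o:1][c:9](-c2cc(F)cc(F)c2)[cH:4][c:3](=[O:6])[cH:7]1`

`Fc1cc(F)cc([C:9]([CH:4]=[C:3]=[O:6])=[O:1])c1.C[C:10]#[CH:7]>>C[c:10]1[o:1][c:9](-c2cc(F)cc(F)c2)[cH:4][c:3](=[O:6])[cH:7]1`

The two reactions shown share their class: either one, taken from left to right as drawn, is a [4+2] cycloaddition of an alpha-oxoketene with an alkyne to a 4H-pyran-4-one.

The methoxy member has a methoxy group on C10 of the alkyne, and the methyl member has a methyl group there; that is the one change between them. On the left-hand side of each reaction stand two molecules. One is the same in both members: the alpha-oxoketene, an aryl ketone whose carbonyl carbon C9 holds O1, a difluorophenyl ring and C4, with C4 doubly bonded to the ketene carbon C3 and C3 doubly bonded to O6. The other is a terminal alkyne, with hydrogen on C7 and the changed group on C10. On the right-hand side of each reaction stands one molecule, a six-membered ring made of O1, C9, C4, C3, C7 and C10, with O6 as a carbonyl oxygen on C3. Two bonds are new: O1-C10 and C3-C7. No bond between two atoms is gone altogether. Four bonds change their drawn order: O1-C9 drops to a single bond, C4-C3 drops to a single bond, C9-C4 rises to a double bond, and C10-C7 drops to a double bond. The changed group stands on C10 on both sides. That puts it directly on an atom whose bonds change: C10 takes the new bond to O1. C7, one end of the new C3-C7 bond, is next to it, and C3 is one atom further off.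

A difference of 1.0 kcal/mol or less is too close to call; above that, the lower reaction energy is the more negative or less positive one; either member's reaction energy is a difference between the separate, relaxed molecules of the two sides: right-hand side less left-hand side; in the solvent model no structure is relaxed again: reactants and products stand as optimised in the gas phase; the four reaction energies are electronic energies, computed at B3LYP-D3(BJ)/def2-SVP.

The methoxy member has a reaction energy of -75.9 kcal/mol in the gas phase, the methyl member one of -63.7 kcal/mol: the methoxy member is lower in reaction energy by 12.2 kcal/mol.

In a conductor-like polarizable continuum model of toluene the methoxy member shows a reaction energy of -75.7 kcal/mol, the methyl member one of -63.4 kcal/mol: the methoxy member is lower in reaction energy by 12.3 kcal/mol.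

The difference, the methyl member's reaction energy less the methoxy member's, is itself a reaction energy: that of a formal exchange, the methyl member's reaction run forwards and the methoxy member's run backwards.

As the medium changes, the methoxy member's reaction energy shifts by +0.2 kcal/mol, the methyl member's by +0.3 kcal/mol; that takes the difference from +12.2 kcal/mol to +12.3 kcal/mol: a change of 0.1 kcal/mol.

From 229 reactions of this class 333 pairs were formed and counted: a reaction energy shifts by 0.6 kcal/mol in the median, a difference by 0.2 kcal/mol (sizes only); eight in ten differences change by 0.5 kcal/mol at most; ranking is possible in the gas phase for 217 pairs: in the conductor-like model of toluene the ranking comes out the same in 207, opposite in none, too close to call in 10; this pair is part of that count.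

In the case of one more pair from this class, no correction is applied: the difference in the gas phase is taken over in the conductor-like model of toluene, and eight times out of ten that misses by 0.5 kcal/mol or less; of the 217 ranked pairs the ranking survives in 207; single reaction energies are shifted at least twice as much, 0.6 kcal/mol against 0.2 kcal/mol in the median; agreement between the two settings is counted; the accuracy of the continuum model is a separate matter.

For this pair the rule is off by 0.1 kcal/mol, a miss within the 0.5 kcal/mol that covers eight pairs in ten; and the methoxy member keeps the lower reaction energy from the gas phase to the conductor-like model of toluene.

How often such an estimate holds was counted on some computed cases of the class; for further cases it may hold less often.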